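Start with the groups on the reacting atoms in `CC[C:2](C)=[N+:4]=[N-:6].C[C:7]#[C:3]C(F)F>>CC[C@:2]1(C)[N:4]=[N:6][C:7](C)=[C:3]1C(F)F`. The step drawn here, read from left to right, is a 1,3-dipolar cycloaddition of a diazo compound to an alkyne. What do you see at the diazo end of `CC[C:2](C)=[N+:4]=[N-:6]`? C2 carries a methyl and an ethyl group and is doubly bonded to N4, which bears the formal positive charge, while the terminal N6 bears the formal negative charge. And in the alkyne `C[C:7]#[C:3]C(F)F`? You find a triple bond between C7, which carries a methyl group, and C3, which carries a difluoromethyl group. Which bonds must change? C2-C3 forms, joining the substituted carbon of the diazo compound to the alkyne carbon with the difluoromethyl group. N6-C7 forms, joining the terminal nitrogen to the alkyne carbon with the methyl group. C2-N4 drops to a single bond, and C3-C7 drops to a double bond. What is new in the product `CC[C@:2]1(C)[N:4]=[N:6][C:7](C)=[C:3]1C(F)F`? You now have an uncharged five-membered ring, and C2 in it is a saturated stereocentre bearing its methyl and ethyl groups. Geometries from B3LYP-D3(BJ)/def2-SVP; on them electronic energies in the gas phase, barriers from the complex of the two partners. This step's barrier reads 16.3 kcal/mol at M06-2X/def2-TZVP and 15.1 kcal/mol at ωB97M-V/def2-TZVP, a move by -1.2 kcal/mol. In its class the 54 steps computed alike have a median move of -1.5 kcal/mol; eight of ten moves range from -2.1 kcal/mol to -1.1 kcal/mol: this step lies inside that span. Add the class's median to a barrier at M06-2X/def2-TZVP: in eight of ten or more of these steps the sum lay within 0.6 kcal/mol of the barrier at ωB97M-V/def2-TZVP; on a next step of the class allow for as much. By themselves this step's two barriers differ by 1.2 kcal/mol; counting the median in, the sum is 14.8 kcal/mol, the distance 0.3 kcal/mol: within the allowance. This step does not belong to the 54 steps counted.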